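`FC(F)(F)O[c:1]1[cH:6]cc[c:11]([O:9][CH2:8][CH:5]=[CH2:4])[cH:2]1`

Student: In this allyl aryl ether, what happens to the bonds on the way to the dienone, and in which sequence?

Tutor: Start with the two bonds that the drawn structures force on you. C2-C4 forms, and O9-C8 breaks. The reactant is `FC(F)(F)O[c:1]1[cH:6]cc[c:11]([O:9][CH2:8][CH:5]=[CH2:4])[cH:2]1`, and the product is `FC(F)(F)O[C:1]1=[CH:6]C=C[C:11](=[O:9])[C@H:2]1[CH2:4][CH:5]=[CH2:8]`. In the reactant, O9 sits on the ring carbon C11 and carries the allyl chain through C8; the chain runs from C8 through C5 to the terminal methylene C4. C2 is the ring carbon between C11 and C1, and C1 bears the trifluoromethoxy group. In the product the allyl chain hangs on C2 through C4, and the chain is turned end for end.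

The other changes can be read off in the same way. C11-O9 rises to a double bond, which gives the ketone. C8-C5 rises to a double bond, and C5-C4 drops to a single bond, so the alkene has moved along the chain. In the product C2 carries four single bonds, one of them to hydrogen, and it is a stereocentre.

Now count the atoms that take part: C2, C11, O9, C8, C5 and C4 close a ring of six at the transition state, and the calculation finds it in a chair shape. C1 and C6 are labelled too and lie outside that ring.

That leaves three questions. How high is the barrier? Where on the path does the transition state lie? Do C2-C4 and O9-C8 change in step, or does one go ahead of the other?

Two conventions come before any number. For the energies, energies are given in electronic energy at B3LYP-D3(BJ)/def2-SVP in the gas phase, unless something else is named, and a barrier is counted from the minimum at the reactant end of the path. For the bonds, the bond orders are of Wiberg's kind, in the IAO basis.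

Walk along the path from the reactant end and stop in the middle of it. Look at the two ends of the allyl chain, C4 facing C2 and C8 facing O9: at 50% of the stretch of the path in which the bonds change the electronic energy at B3LYP-D3(BJ)/def2-SVP in the gas phase is 33.1 kcal/mol above the minimum at the reactant end of the path, with C2-C4 at 2.24 Å (bond order 0.32), O9-C8 at 2.08 Å (0.33).

As for the saddle point, the transition state comes at 54% of the stretch of the path in which the bonds change. The top of the profile is a 33.2 kcal/mol barrier in electronic energy above the minimum at the reactant end of the path at B3LYP-D3(BJ)/def2-SVP in the gas phase. On the same geometries, the second method yields a 39.4 kcal/mol barrier in electronic energy above the minimum at the reactant end of the path at ωB97M-V/def2-TZVP//B3LYP-D3(BJ)/def2-SVP in the gas phase.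

On the question of sequence, along the path C2-C4 lags behind O9-C8.

Move on toward the product end and look at the same two contacts again, this time with an eye on what remains between O9 and C8: at 96% of the stretch of the path in which the bonds change the electronic energy at B3LYP-D3(BJ)/def2-SVP in the gas phase is 19.5 kcal/mol above the minimum at the reactant end of the path, with C2-C4 at 1.67 Å (bond order 0.85), O9-C8 at 2.48 Å (0.05).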